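Which bonds have to be made, and which broken, between the labelled atoms? You read that off the reaction as drawn: `COC(=O)c1cccc([C:3]#[N+:5][S-:2])c1.Cl[C:4]#[CH:7]>>COC(=O)c1cccc(-[c:3]2[n:5][s:2][cH:7][c:4]2Cl)c1`. As drawn, from left to right, this step is a 1,3-dipolar cycloaddition of a nitrile sulfide to an alkyne.

Two bonds form: C3-C4 and S2-C7. Does any bond break? None of the drawn bonds does. C3-N5 and C4-C7 are drawn as triple bonds on the left; in the product's ring, written with alternating bonds, each of them is a double bond.

Now, what are the molecules? On the left you have two. The nitrile sulfide is a chain of three atoms, C3, N5 and S2, with a formal plus charge on N5 and a formal minus charge on S2. C3 carries a benzene ring, and that ring holds a methyl ester group meta to C3. The alkyne has two carbons: C4 carries a chlorine atom and C7 a hydrogen atom.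

And on the right? You have one neutral molecule with a five-membered ring, built from the three atoms of the chain and the two carbons of the alkyne. Go round it and you meet C3, N5, S2, C7, C4, and then C3 again. Where do the substituents stand? The chlorine on C4 stands next to C3 with its benzene ring, and the hydrogen on C7 stands next to S2.

Electronic energies in the gas phase are used throughout; both levels are run on one set of geometries, from B3LYP-D3(BJ)/def2-SVP; reaction energies are differences between the separate, relaxed molecules of the two sides. This step's reaction energy is -76.3 kcal/mol at B3LYP/def2-SVP and -84.5 kcal/mol at B3LYP-D3(BJ)/def2-SVP; the shift is -8.2 kcal/mol. Among the 396 steps counted for this class, the median shift is -8.8 kcal/mol and eight of ten fall between -10.6 kcal/mol and -7.0 kcal/mol; this step is among those counted and lies inside that span. For a further step of this class, take 8.8 kcal/mol off its reaction energy at B3LYP/def2-SVP to estimate the one at B3LYP-D3(BJ)/def2-SVP, give or take 1.8 kcal/mol, that span's farthest reach from its median; what the margin covers is the shift's spread among the counted steps, not the error of either level. This step by the rule: -76.3 kcal/mol less 8.8 kcal/mol comes to -85.1 kcal/mol; at B3LYP-D3(BJ)/def2-SVP the calculation gives -84.5 kcal/mol; the difference, 0.6 kcal/mol, is inside the margin.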